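Here is the problem for today. Take the rearrangement `[H]/N=[C:6]([C:3]#N)\[C:1](N)=[CH:5]/O>>[H]/N=[C:6]1\[C@@H:5](O)[C@@:1]1(N)[C:3]#N`, in which an open chain closes to a three-membered ring and a cyano group changes its place. Energies are given in electronic energy at B3LYP-D3/TZVP in the gas phase, unless something else is named, and a barrier is counted from the reactant as the data set optimised it on its own. The RGD1 data set gives the energies, at B3LYP-D3/TZVP; ours, on the set's geometries, are the bond orders and charges, at B3LYP-D3(BJ)/def2-SVP; the set assigned the saddle point to this reaction with a trained classifier, and it reports no path followed from it at a DFT level. How high is the barrier, and what are the C1-C3, C6-C5 and C6-C3 distances at the transition state?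

Now the solution, and you begin with the drawn structures. In the reactant `[H]/N=[C:6]([C:3]#N)\[C:1](N)=[CH:5]/O`, C6 is the imine carbon. It holds the cyano carbon C3 and the neighbouring carbon C1. C1 bears the amino group and is double-bonded to C5, the carbon with the hydroxyl group. Look next at the product `[H]/N=[C:6]1\[C@@H:5](O)[C@@:1]1(N)[C:3]#N`. There C6, C5 and C1 make a three-membered ring, and the cyano group sits on C1 beside the amino group.

Which bonds change? Compare the two drawings. C6-C5 forms, and that gives the ring. C1-C3 forms and C6-C3 breaks, so the cyano group has shifted from one carbon to its neighbour. C1-C5 drops to a single bond. Which atoms take part? C1, C3, C5 and C6, and at the transition state these reacting atoms form a ring of four.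

What does the saddle point look like? You have one picture in which a ring closure and a group shift appear side by side, so you need all three distances. The calculation gives 1.96 Å for C1-C3 and 1.61 Å for C6-C5 and 1.63 Å for C6-C3 at the transition state.

How far has each bond changed in that picture? You need a convention for this: bond orders are Wiberg bond orders in the IAO basis and charges are IAO charges, at B3LYP-D3(BJ)/def2-SVP on the data set's geometries. On the ring-closing bond and the new bond to the cyano carbon: C6-C5 has made 79% of its change in bond order at the transition state, and C1-C3 has made 29% of its change in bond order. For the bond that breaks, C6-C3 has made 36% of its change in bond order. And the former double bond? The calculation gives a bond order of 0.97 for C1-C5.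

What kind of transition state is it, then? On average the three forming and breaking bonds stand at 48% of their change in bond order, and this is a central transition state.

How high is the climb? The calculation gives a barrier of 86.9 kcal/mol in electronic energy at B3LYP-D3/TZVP in the gas phase (above the reactant as the data set optimised it on its own). Where does the product stand? For that the calculation gives a reaction energy of 25.5 kcal/mol in electronic energy at B3LYP-D3/TZVP in the gas phase (between the molecules of the two sides, each as the data set optimised it on its own). And the way back? The back reaction has a 61.4 kcal/mol reverse barrier in electronic energy at B3LYP-D3/TZVP in the gas phase (above the product as the data set optimised it on its own).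

The answer: a barrier of 86.9 kcal/mol in electronic energy at B3LYP-D3/TZVP in the gas phase (above the reactant as the data set optimised it on its own); C1-C3 at 1.96 Å and C6-C5 at 1.61 Å and C6-C3 at 1.63 Å at the transition state.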